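Which bonds have to be made and broken in `CC1(c2ccccc2)C[C:2](=[O+:1][O-:4])C1>>CC1(c2ccccc2)C[C:2]2(C1)[O:1][O:4]2`? The step drawn here, read from left to right, is a closure of a carbonyl oxide to a dioxirane. Start with the left side: what is the reactant? It is a cyclobutane, a four-membered ring of carbon atoms. One ring carbon carries a methyl group and a phenyl group. The ring carbon across from it is C2, and you find C2 joined to O1 by a double bond. O1 in turn is joined to O4 by a single bond, and O4 stands at the end of that chain. O1 bears the formal plus charge, O4 the formal minus charge. And the right side? The product is a dioxirane, a three-membered ring of one carbon atom and two oxygen atoms, and it shares its carbon with the cyclobutane. Now look at the reacting atoms. C2-O4 forms, and this new bond closes the ring from O4 back to C2. C2-O1 drops to a single bond. Does any bond break? As drawn, none does. What becomes of the formal charges? You will find none on O1 or O4 in the product. What sits at C2 beyond the oxygens? Only the carbons of the cyclobutane, and C2 carries no hydrogen on either side.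

In this class one molecule becomes another; the two reaction energies told here are taken between the reactant and the product, each at its lowest located minimum, as the product side's energy less the reactant side's; the geometries, the harmonic frequencies and the energies all come from one level, B3LYP-D3(BJ)/def2-SVP in the gas phase; each species counts as an ideal gas at 1 atm, 298.15 K; what is called the entropy term is minus the temperature times the change of entropy: plus where entropy is lost, minus where it is gained. This step's reaction energy: -21.9 kcal/mol in electronic energy, -20.7 kcal/mol in free energy; the correction is +1.2 kcal/mol. As many molecules come out as went in, so free motion is neither won nor lost to speak of: the entropy term alone comes to +0.8 kcal/mol; beside the entropy term stands +0.4 kcal/mol of zero-point energy and thermal enthalpy. Leaving the class aside and counting all 17,607 computed steps in which one molecule becomes another, none larger than 26 non-hydrogen atoms, the median correction is +0.1 kcal/mol, four in five from -1.6 kcal/mol to +3.1 kcal/mol; for a step whose class is not counted, that gives the rule by the count of molecules: the electronic reaction energy as it stands, margin 3.0 kcal/mol. For the 32 steps counted in this class alone the correction has a median of +1.1 kcal/mol and spans +0.3 kcal/mol to +1.6 kcal/mol in four cases of five; the step told here stands inside that range. For a further step of the class: add 1.1 kcal/mol to its electronic reaction energy to obtain the one in free energy; margin 0.8 kcal/mol, the greatest distance from the median inside that range; at least four in five of the counted steps lie within it; neither margin says how accurate a reaction energy is at this level: each measures the spread of the correction; a class whose margin is over half of its median (0.8 kcal/mol on 1.1 kcal/mol) settles the correction's sign in four cases of five and leaves its size between +0.3 kcal/mol and +1.6 kcal/mol: the sign carries over, the amount does not. Worked on this step, the rule by the count of molecules keeps -21.9 kcal/mol; the calculation has -20.7 kcal/mol; the two lie 1.2 kcal/mol apart, inside the count's margin of 3.0 kcal/mol. By the class's rule the estimate is -21.9 kcal/mol plus 1.1 kcal/mol, or -20.8 kcal/mol: a gap of 0.1 kcal/mol to the computed -20.7 kcal/mol, inside that rule's margin of 0.8 kcal/mol; of the two the class's rule lands nearer.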